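What is the barrier? I turn to the drawing. Here is `c1(OC)c(cc(-c2cn[c:3]3c(ns[c:8]3[NH:5][C:2](=[O:7])[CH:4](C)[CH3:6])c2)cc1)OC`, case A. I read the axis first. C2 carries O7 and, through C4, an isopropyl group. N5 carries H5 and C8. C8 sits in an aromatic ring with a sulfur atom, and that ring is fused at C3 to a pyridine ring. The pyridine ring carries a dimethoxyphenyl group at its far edge. Here is `[NH:13]([C:14](=[O:10])[CH3:11])[c:9]1n(Cc2ccc(C)cc2)c2c(n1)c(N(C)C)nc(C(F)(F)F)n2`, case B. C14 carries O10 and the methyl group C11. N13 carries H13 and C9. C9 sits between the nitrogen atoms of an imidazole ring, and that ring is fused to a pyrimidine ring. A methylbenzyl group, a trifluoromethyl group and a dimethylamino group hang from those rings. A neural network potential named OrbMol v2 yielded both geometries and energies. I lay the axes side by side. Each amide nitrogen holds one hydrogen and one aromatic carbon, and each carbonyl carbon holds one oxygen and one alkyl group. Each shows a turn about the bond from carbon to nitrogen of an N-aryl amide. The alkyl groups part ways: a branched isopropyl in case A, a plain methyl in case B. The aromatic neighbours part ways too: C8 is bonded to sulfur and to C3, while C9 has a ring nitrogen on each side. The molecules differ in more than the groups next to the axis. I take case A first. The side of O7 of case A is held by C8 in the first minimum and by H5 in the second minimum. At the transition state both groups on N5 of case A lean toward O7, one on each face of the carbonyl plane. The dihedral angle O7-C2-N5-H5 of case A is about 180° in the first minimum, 73° at the transition state and about 0° in the second minimum. C2-N5 of case A reads 1.47 Å in the transition structure, against 1.37 Å in the first minimum and 1.39 Å in the second minimum. In the first minimum the angle sum at N5 of case A is 360°, at the transition state about 340°, in the second minimum 359°. The group joined through C8-N5 of case A turns as well: the twist about C8-N5 (zero when flat) of case A is about 0° in the first minimum, about 40° in the transition structure and about 50° in the second minimum. The group joined through C2-C4 of case A turns as well: in the first minimum the dihedral angle N5-C2-C4-C6 of case A is about 150°, at the transition state 65°, in the second minimum about 105°. Now I want the energy. Counting starts at the first minimum, with gas-phase electronic energy. I read a barrier of 19.1 kcal/mol for case A. Each barrier comes from one starting conformer only. The second minimum of case A sits 7.9 kcal/mol above the first, and I note 11.2 kcal/mol for the reverse step of case A. The potential mimics ωB97M-V with def2-TZVPD. I turn to case B and walk the same path. In the first minimum H13 of case B stands on the side of O10, and in the second minimum C9 does. At the transition state H13 and C9 of case B straddle the carbonyl plane and lean toward O10. The torsion O10-C14-N13-H13 of case B moves from about 0° through 76° in the transition structure to about 165°. C14-N13 of case B moves from 1.39 Å through 1.46 Å in the transition state to 1.39 Å. In the first minimum the sum of the three bond angles at N13 of case B is 360°, at the saddle point about 340°, in the second minimum 355°. N13-C9 of case B turns as well on the way. I find a saddle point 13.4 kcal/mol above the start for case B. The end of case B lies 3.6 kcal/mol above the start, and I add 9.8 kcal/mol for the reverse step of case B. A single way over the top was computed per molecule, and more may exist. I set the barriers side by side. Case A has the higher barrier, 5.7 kcal/mol above that of case B.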